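In `C[C:8](C)=[S+:6][O-:5].C[C:1]#[C:9]c1ncco1>>C[C:8]1(C)[S:6][O:5][C:1](C)=[C:9]1c1ncco1`, the ring in which the bonds change at the saddle point has five atoms: C8, S6, O5, C1 and C9. As drawn, from left to right, this step is a 1,3-dipolar cycloaddition of a sulfine (a thiocarbonyl oxide) to an alkyne.

What can be read off the drawing alone? C8 carries two methyl groups and a double bond to S6. S6 bears the formal positive charge and O5 the formal negative one. A triple bond joins C1, which carries a methyl group, to C9, which carries the ring of carbon, nitrogen and oxygen. Two bonds form: C8-C9 and O5-C1. C8-S6 drops to a single bond, and C9-C1 drops to a double bond. The drawing gives no energy for any of this, and that has to come from a calculation.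

Whose calculation, though, and on which structures? The saddle point and the minima on both sides were optimised at B3LYP-D3(BJ)/def2-SVP. The levels M06-2X/6-31G(d), ωB97M-V/def2-TZVP and ωB97X-D/def2-TZVP are single points on those geometries. Two questions stay open. What does each change of level do to this barrier? And how high is the barrier at each level?

Unless something else is named, an energy here is an electronic energy at B3LYP-D3(BJ)/def2-SVP in the gas phase, and a barrier is counted from the complex of the two partners.

Three changes of level need checking, one at a time. To begin, in electronic energy in the gas phase, the change from B3LYP-D3(BJ)/def2-SVP to M06-2X/6-31G(d)//B3LYP-D3(BJ)/def2-SVP moves the barrier, counted from the complex of the two partners, by 0.4 kcal/mol, which counts as about the same. Next, in electronic energy in the gas phase, the change from B3LYP-D3(BJ)/def2-SVP to ωB97M-V/def2-TZVP//B3LYP-D3(BJ)/def2-SVP raises the barrier, counted from the complex of the two partners, by 5.9 kcal/mol. Third, in electronic energy in the gas phase, the change from B3LYP-D3(BJ)/def2-SVP to ωB97X-D/def2-TZVP//B3LYP-D3(BJ)/def2-SVP raises the barrier, counted from the complex of the two partners, by 9.3 kcal/mol.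

A shift alone leaves open where the barrier stands, so the figures themselves are still owed. The reference figure is a 22.1 kcal/mol barrier in electronic energy above the complex of the two partners at B3LYP-D3(BJ)/def2-SVP in the gas phase. Taking the single points in the same order, the calculation arrives at a 22.4 kcal/mol barrier in electronic energy above the complex of the two partners at M06-2X/6-31G(d)//B3LYP-D3(BJ)/def2-SVP in the gas phase. Next comes a 28.0 kcal/mol barrier in electronic energy above the complex of the two partners at ωB97M-V/def2-TZVP//B3LYP-D3(BJ)/def2-SVP in the gas phase. The third figure is a 31.4 kcal/mol barrier in electronic energy above the complex of the two partners at ωB97X-D/def2-TZVP//B3LYP-D3(BJ)/def2-SVP in the gas phase.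

That leaves the two ends of the path. What separates them at each level? The geometry's own level brings a reaction energy of -51.4 kcal/mol in electronic energy between the minima at the two ends of the path at B3LYP-D3(BJ)/def2-SVP in the gas phase. The first single point brings a reaction energy of -58.7 kcal/mol in electronic energy between the minima at the two ends of the path at M06-2X/6-31G(d)//B3LYP-D3(BJ)/def2-SVP in the gas phase. Then comes a reaction energy of -44.6 kcal/mol in electronic energy between the minima at the two ends of the path at ωB97M-V/def2-TZVP//B3LYP-D3(BJ)/def2-SVP in the gas phase. The third single point brings a reaction energy of -41.3 kcal/mol in electronic energy between the minima at the two ends of the path at ωB97X-D/def2-TZVP//B3LYP-D3(BJ)/def2-SVP in the gas phase.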